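Start with what you can read off the drawings. The two aldehydes are `[O:3]=[CH:4]Cc1ccco1` and `[O:3]=[CH:4]Cc1cc(F)cc(F)c1`, and in each the carbonyl carbon C4 carries a methylene group with a ring attached to it. In the first that ring is the 2-furyl group, in the second the 3,5-difluorophenyl group. Their partner in both reactions is the diene `[CH2:2]=[CH:6][C:1](=[CH2:5])C=O`, with a formyl group on C1. Take the 2-furyl case with its labels: `O=C[C:1]([CH:6]=[CH2:2])=[CH2:5].c1coc(C[CH:4]=[O:3])c1>>O=C[C:1]1=[CH:6][CH2:2][C@@H:4](Cc2ccco2)[O:3][CH2:5]1`.

What must happen? Two bonds form, C2-C4 and C5-O3, and a six-membered ring closes through C1, C6, C2, C4, O3 and C5. C6-C1 rises to a double bond. C2-C6, C1-C5 and C4-O3 each drop to a single bond.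

Where does the change sit? Nothing on C2, C4, C5 or O3 differs between the members. The ring sits beyond the methylene attached to C4.

So what would you predict from the structures alone? The forecaster reasoned that the methylene would insulate the ring from the carbonyl. It expected the effect to be mostly inductive. It thought the two fluorines would pull density through the ring and the methylene and make C4 a slightly better acceptor. It expected the 2-furyl group to feed a little density toward the carbonyl and leave the aldehyde marginally less reactive. The forecaster reasoned that one saturated carbon between ring and reacting centre would limit the gap between the two barriers. It expected the 3,5-difluorophenyl member to have the lower barrier.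

For the energies, the level is ωB97M-V/def2-TZVP//B3LYP-D3(BJ)/def2-SVP in the gas phase, the energies are given in electronic energy and a barrier is counted from the separated molecules, unless something else is named. The blind forecast that the 3,5-difluorophenyl member would have the lower barrier holds: the barrier in electronic energy above the separated molecules at ωB97M-V/def2-TZVP//B3LYP-D3(BJ)/def2-SVP in the gas phase for the 2-furyl member, 19.9 kcal/mol, is higher than that for the 3,5-difluorophenyl member, 18.6 kcal/mol. Now the gap between them. The blind forecast of 1.3 kcal/mol for the gap by which the 3,5-difluorophenyl member would lie below the other, both barriers taken in electronic energy above the separated molecules at ωB97M-V/def2-TZVP//B3LYP-D3(BJ)/def2-SVP in the gas phase, came out exactly right, which counts as a hit. Read across the pair, the barrier in electronic energy above the separated molecules at ωB97M-V/def2-TZVP//B3LYP-D3(BJ)/def2-SVP in the gas phase of the 2-furyl member lies 1.3 kcal/mol above that of the 3,5-difluorophenyl member.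

Now open up the two transition states, one member beside the other, and fix your terms: by bond order is meant the Wiberg bond order in the IAO basis, by charge the IAO charge, at B3LYP-D3(BJ)/def2-SVP. Both are endo, with the reacting atoms in a ring of six. You begin at C4, the reacting atom that carries the methylene: how far has C2-C4 come? Then go to the oxygen of the same carbonyl: how far has C5-O3 come? And what charge sits on C2, C5, C4 and O3? The two members are about the same in the share of its change in bond order that C2-C4 has made, the share of its change in bond order that C5-O3 has made, the charge on C2, the charge on C5, the charge on C4 and the charge on O3, all at the transition state.

And the place of the saddle point on the path? The transition state is central in both members.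

Where does each step end? The reaction energy in electronic energy between the separate, relaxed molecules of the two sides at ωB97M-V/def2-TZVP//B3LYP-D3(BJ)/def2-SVP in the gas phase for the 3,5-difluorophenyl member, -33.0 kcal/mol, and that for the 2-furyl member, -33.6 kcal/mol, are about the same.

And how does the pair look at the level that supplied the geometries? The barrier in electronic energy above the separated molecules at B3LYP-D3(BJ)/def2-SVP in the gas phase for the 3,5-difluorophenyl member, 11.9 kcal/mol, is lower than that for the 2-furyl member, 14.0 kcal/mol.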